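Notes to self on this step, starting from the drawing: `Clc1ccc[c:7]([N:5]=[N+:4]=[N-:8])[n:2]1>>Clc1ccc[c:7]2[n:5][n:4][n:8][n:2]12`. N2 is the ring nitrogen of a six-membered ring, and it has two carbon neighbours. One is C7, which carries the azide chain through N5; the other is the ring carbon that carries the chlorine. So the chlorine sits next to N2 and the azide sits on C7. The chain runs from C7 through N5 and N4 to N8, its terminal nitrogen. As drawn, N4 has the formal positive charge and N8 the formal negative one.

The step drawn here, read from left to right, is an azide-tetrazole ring closure.

N2-N8 is the new bond. Count the atoms of the new ring: C7, N5, N4, N8 and N2 make five, and this ring shares N2 and C7 with the six-membered ring. The chlorine stays on its carbon, and the product as drawn carries no formal charges.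

The saddle point and the minima on both sides were optimised at B3LYP-D3(BJ)/def2-SVP. The two other levels here, B3LYP-D3(BJ)/6-31G(d) and M06-2X/6-31G(d), are single points on those geometries. So what is open? How high is this saddle point above the reactant? What does going to each of the other two levels do to that number? And where does the product lie against the reactant at each of the three?

For the energies, barriers are counted from the reactant at its lowest located minimum; unless something else is named they are given in electronic energy, in the gas phase, at B3LYP-D3(BJ)/def2-SVP. Taking the levels one by one, set against B3LYP-D3(BJ)/def2-SVP, B3LYP-D3(BJ)/6-31G(d)//B3LYP-D3(BJ)/def2-SVP lowers the barrier, counted from the reactant at its lowest located minimum, by 2.9 kcal/mol, both in electronic energy in the gas phase. For the remaining level, set against B3LYP-D3(BJ)/def2-SVP, M06-2X/6-31G(d)//B3LYP-D3(BJ)/def2-SVP moves the barrier, counted from the reactant at its lowest located minimum, by 0.2 kcal/mol, which counts as about the same, both in electronic energy in the gas phase.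

Now the height of the saddle point itself: on the geometries optimised at B3LYP-D3(BJ)/def2-SVP, the saddle point's and those of the minima on both sides, the barrier in electronic energy above the reactant at its lowest located minimum in the gas phase comes to 22.9 kcal/mol at B3LYP-D3(BJ)/def2-SVP, 20.1 kcal/mol at B3LYP-D3(BJ)/6-31G(d) and 23.1 kcal/mol at M06-2X/6-31G(d).

Last question: where does `Clc1cccc2nnnn12` lie against `[N-]=[N+]=Nc1cccc(Cl)n1`? For this ring closure, the calculation has a reaction energy in electronic energy between the separate, relaxed molecules of the two sides at B3LYP-D3(BJ)/def2-SVP in the gas phase that comes to 6.8 kcal/mol. Next in line stands a reaction energy in electronic energy between the separate, relaxed molecules of the two sides at B3LYP-D3(BJ)/6-31G(d)//B3LYP-D3(BJ)/def2-SVP in the gas phase that comes to 3.7 kcal/mol. Closing the set is a reaction energy in electronic energy between the separate, relaxed molecules of the two sides at M06-2X/6-31G(d)//B3LYP-D3(BJ)/def2-SVP in the gas phase that comes to 0.9 kcal/mol.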